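What could be seen beforehand, and what could not? The forecaster had the drawn structures, the list of bonds that change and the question asked; it had no energy, no length and no bond order. The reaction is `COC/[CH:2]=[CH:1]/[CH:9]=[CH2:4].N#C/[CH:7]=[CH:3]/Cl>>COC[C@H:2]1[CH:1]=[CH:9][CH2:4][C@@H:7](C#N)[C@@H:3]1Cl`, and partner A is `[CH2:4]=[CH:9]/[CH:1]=[CH:2]/COC`, which bears C1, C2, C4 and C9, and partner B is `N#C/[CH:7]=[CH:3]/Cl`, which bears C3 and C7. From the drawing alone, C4-C7 forms and C2-C3 forms, and a six-membered ring results. C4-C9 and C1-C2 each drop to a single bond, C9-C1 rises to a double bond, and C7-C3 drops to a single bond. C7 carries the cyano group, C3 the chlorine, C2 the methoxymethyl group.

The forecaster reasoned that the carbon with the cyano group should be the slower of the two to bond, so that C4-C7 should be the longer of the forming bonds. It reasoned that the methoxymethyl group and the chlorine would meet at C2-C3 and stretch that bond somewhat, so that the two lengths should come close to one another. Both lengths were expected in the usual range for such a ring closure, and from this the forecaster concluded that the transition state would be central. For the barrier, the forecaster argued that only one strong acceptor group would help partner B, that partner A would give little push, and that joining two molecules should cost a good deal of free energy.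

What has to be known before anything else? Whether there is one saddle point with the right motion. The optimised structure, a ring of six reacting atoms in the endo shape, has a single imaginary frequency of 509i cm-1, and the path has a single stage.

How long are the forming bonds there? The saddle point shows a C4-C7 distance of 2.30 Å at the transition state. On this distance, the forecast of 2.32 Å for C4-C7 was 0.02 Å too long, which counts as a hit. The other new bond appears with a C2-C3 distance of 2.21 Å. The forecast of 2.22 Å for C2-C3 was 0.01 Å too long, which counts as a hit.

A length alone leaves open how far a bond has come, which calls for a measure: bond orders are Wiberg bond orders in the IAO basis and charges are IAO charges. By that measure C4-C7 stands at 33% of its change in bond order at the transition state, and C2-C3 stands at 38% of its change in bond order. Across the pair, on average the two forming bonds stand at 35% of their change in bond order. Where that places the saddle point along the path: the blind forecast that the transition state would be central does not hold: the transition state is early.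

How high is the climb, and what is it made of? A convention is needed for that: the level is B3LYP-D3(BJ)/def2-SVP in the gas phase and the energies are given in free energy (harmonic, 1 atm), unless something else is named; a barrier is counted from the separated molecules. Bending the two molecules into shape has its price, and the electronic distortion energy of partner B at B3LYP-D3(BJ)/def2-SVP in the gas phase, 11.6 kcal/mol, is smaller than that of partner A, 20.7 kcal/mol. Against this stands an electronic interaction energy of -21.1 kcal/mol between the two distorted partners at the transition state at B3LYP-D3(BJ)/def2-SVP in the gas phase. Does the choice of method matter? Two other methods answer: one yields a barrier of 29.1 kcal/mol in free energy (harmonic, 1 atm) above the separated molecules at PBE0-D3(BJ)/def2-TZVP//B3LYP-D3(BJ)/def2-SVP in the gas phase. Another yields a barrier of 33.6 kcal/mol in free energy (harmonic, 1 atm) above the separated molecules at ωB97M-V/def2-TZVP//B3LYP-D3(BJ)/def2-SVP in the gas phase. At the level of the geometry itself the calculation finds a barrier of 26.8 kcal/mol in free energy (harmonic, 1 atm) above the separated molecules at B3LYP-D3(BJ)/def2-SVP in the gas phase. As for the height, the blind forecast of 28.5 kcal/mol for the barrier in free energy (harmonic, 1 atm) above the separated molecules at B3LYP-D3(BJ)/def2-SVP in the gas phase was 1.7 kcal/mol too high, which counts as a hit.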